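You asked: for the step `Cl[C:7](=[CH2:9])/[CH:1]=[CH:5]\[CH:10]=[CH:4]/[CH2:8]c1ccccc1>>Cl/[C:7]([CH3:9])=[CH:1]/[CH:5]=[CH:10]\[CH:4]=[CH:8]\c1ccccc1`, how high is the barrier, and where does the hydrogen stand at the top of it?

The forecaster reasoned that this hydrogen would have to travel the whole length of a conjugated triene, from one end of the chain to the other.

The step drawn here, read from left to right, is a [1,7]-sigmatropic hydrogen shift.

Let us read the drawing together. The chain has seven carbons, in the order C8, C4, C10, C5, C1, C7, C9. C8 carries H8 and the phenyl ring, C7 carries the chlorine, and C9 is the methylene end. H8-C8 breaks and H8-C9 forms. In the drawing, C8-C4, C10-C5 and C1-C7 each rise to a double bond, and C4-C10, C5-C1 and C7-C9 each drop to a single bond. In the reactant the phenyl ring stands on a saturated carbon. In the product C8 is an alkene carbon attached directly to the ring, and C9 is a methyl carbon.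

With those structures in view, the forecaster argued that the benzylic position of C8 should weaken the bond being broken. It reasoned that the phenyl ring should gain conjugation with the new triene. It concluded that the product should be the more stable end of the step. The forecaster thought that a helical shift over seven carbons should be intrinsically easy. It pictured the chain wound into a tight coil at the saddle point, and it expected that coil to cost some entropy. It guessed a figure for the barrier from these points.

For the geometry, the forecaster expected the hydrogen to stand roughly midway between C8 and C9. It reasoned that the more stable product should draw H8 slightly toward C8. It guessed a central transition state and a length for each of the two bonds to H8.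

Now let us turn to the calculation, and take the bond that breaks. The optimised reactant has an H8-C8 distance of 1.10 Å at the reactant end of the path. The saddle point has an H8-C8 distance of 1.32 Å at the transition state, and the forecast of 1.40 Å for H8-C8 came out 0.08 Å too long, which counts as a hit.

What about the bond that forms? The same structure has an H8-C9 distance of 1.42 Å. The forecast of 1.47 Å for H8-C9 came out 0.05 Å too long, which counts as a hit. The finished bond in the product has an H8-C9 distance of 1.10 Å at the product end of the path. Setting the two side by side at the saddle point, H8-C8 at the transition state, 1.32 Å, is shorter than H8-C9, 1.42 Å.

What motion carries the hydrogen across? The saddle point has a single imaginary frequency of 1368i cm-1. In that motion, H8-C9 makes up 53% of the stretching of the two forming and breaking bonds in the imaginary mode, and H8-C8 makes up 47% of the stretching of the two forming and breaking bonds in the imaginary mode.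

Next we ask how far the bonds have come, and for that we need a measure. The bond orders are of Wiberg's kind, in the IAO basis and the charges are IAO charges, at B3LYP-D3(BJ)/def2-SVP. The two bonds to the travelling hydrogen stand at a bond order of 0.40 for H8-C9 at the transition state and a bond order of 0.49 for H8-C8. Measured against the ends of the path, H8-C9 has covered 43% of the way to its product bond order, and H8-C8 has covered 47% of the way to its product bond order. On average the two forming and breaking bonds stand at 45% of their change in bond order. The blind forecast that the transition state would be central holds: this is a central transition state. H8-C8 and H8-C9 are about equally far along at the transition state, and the calculation assigns the step a synchronicity of 0.95 at the transition state. Along the path the bonds change in one stage.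

The carbon chain deserves a look as well. The bonds drawn as becoming double stand at a bond order of 1.27 for C8-C4 at the transition state, a bond order of 1.36 for C10-C5 and a bond order of 1.36 for C1-C7. The bonds drawn as becoming single stand at a bond order of 1.52 for C4-C10, a bond order of 1.47 for C5-C1 and a bond order of 1.40 for C7-C9.

You may also want to see the charges. The travelling hydrogen has a charge of 0.14 e on H8 at the reactant end of the path, set beside a charge of 0.16 e on H8 at the transition state. The carbon it leaves has a charge of -0.24 e on C8 at the reactant end of the path, set beside a charge of -0.20 e on C8 at the transition state. The carbon it reaches has a charge of -0.30 e on C9 at the reactant end of the path, set beside a charge of -0.34 e on C9 at the transition state.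

That leaves your first question, the energies. The level is ωB97M-V/def2-TZVP//B3LYP-D3(BJ)/def2-SVP in the gas phase and the energies are given in free energy (low modes after Grimme, 1 M), unless something else is named; a barrier is counted from the minimum at the reactant end of the path. For the step as drawn, the calculation places a -4.9 kcal/mol reaction energy in free energy (low modes after Grimme, 1 M) between the minima at the two ends of the path at ωB97M-V/def2-TZVP//B3LYP-D3(BJ)/def2-SVP in the gas phase. The climb to the transition state comes out as a barrier of 19.3 kcal/mol in free energy (low modes after Grimme, 1 M) above the minimum at the reactant end of the path at ωB97M-V/def2-TZVP//B3LYP-D3(BJ)/def2-SVP in the gas phase. The blind forecast of 24.0 kcal/mol for the barrier in free energy (low modes after Grimme, 1 M) above the minimum at the reactant end of the path at ωB97M-V/def2-TZVP//B3LYP-D3(BJ)/def2-SVP in the gas phase came out 4.7 kcal/mol too high.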